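Start with what the drawings show. In `N#Cc1cccc([C:1]#[N+:3][O-:7])c1` the carbon C1 carries an aryl ring with a cyano group on it, and it is joined through N3 to the terminal oxygen O7. In `C[C:5](F)=[CH2:8]` the double bond has two unlike ends: C5 holds a methyl group and a fluorine, while C8 is a bare methylene.

Which end of the one molecule meets which end of the other? Two bonds form either way, and either way the product holds a ring of five atoms. One path, substituted carbon at carbon, makes C1-C5 and O7-C8: `N#Cc1cccc([C:1]#[N+:3][O-:7])c1.C[C:5](F)=[CH2:8]>>C[C@@:5]1(F)[C:1](c2cccc(C#N)c2)=[N:3][O:7][CH2:8]1`. The other path, substituted carbon at oxygen, makes C1-C8 and O7-C5: `N#Cc1cccc([C:1]#[N+:3][O-:7])c1.C[C:5](F)=[CH2:8]>>C[C@:5]1(F)[O:7][N:3]=[C:1](c2cccc(C#N)c2)[CH2:8]1`.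

What could be said from the structures alone? The forecaster reasoned that C1, with its aryl ring, would be the more demanding end of the dipole. The forecaster expected that a bond from C1 to C5 would cost more than one from C1 to C8. The forecaster thought that the small oxygen end would tolerate the substituted carbon far better. The forecaster argued that the methyl group and the fluorine would polarise the alkene and would leave the larger frontier coefficient on C8. The forecaster assumed that the nitrile oxide would have its larger coefficient on C1. Matching the large coefficients should pair C1 with C8 and O7 with C5. The forecaster expected that the path with the substituted carbon at oxygen would have the lower barrier, and it guessed a definite size for the gap.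

Energies need a convention: energies are given in electronic energy at ωB97M-V/def2-TZVP//B3LYP-D3(BJ)/def2-SVP in the gas phase, unless something else is named, and a barrier is counted from the separated molecules. The blind forecast that the substituted carbon at oxygen path would have the lower barrier holds: the barrier in electronic energy above the separated molecules at ωB97M-V/def2-TZVP//B3LYP-D3(BJ)/def2-SVP in the gas phase on the substituted carbon at carbon path, 18.5 kcal/mol, is higher than that on the substituted carbon at oxygen path, 14.0 kcal/mol. As for the size of the gap, the blind forecast of 4.5 kcal/mol for the gap by which the substituted carbon at oxygen path would lie below the other, both barriers taken in electronic energy above the separated molecules at ωB97M-V/def2-TZVP//B3LYP-D3(BJ)/def2-SVP in the gas phase, came out exactly right, which counts as a hit.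

What do the two transition states look like? A barrier is one number per path, and the next thing to ask for is the distance across each forming bond. The calculation has 2.20 Å for C1-C5 and 2.25 Å for O7-C8 at the transition state of the substituted carbon at carbon path. The optimised structure on the other path shows 2.23 Å for C1-C8 and 2.43 Å for O7-C5 at the transition state of the substituted carbon at oxygen path.

Where does all this leave the two paths? The substituted carbon at oxygen path is favoured over the substituted carbon at carbon path, of the paths computed, and the barrier in electronic energy above the separated molecules at ωB97M-V/def2-TZVP//B3LYP-D3(BJ)/def2-SVP in the gas phase of the substituted carbon at oxygen path lies 4.5 kcal/mol below that of the substituted carbon at carbon path.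

What sets the two transition states apart? One convention has to come in here: bond orders are Wiberg bond orders in the IAO basis, at B3LYP-D3(BJ)/def2-SVP. Where does each structure sit along its path? The transition state is early in both paths. How far have the forming bonds come at those points? The mean share of their change in bond order that the two forming bonds have made at the transition state of the substituted carbon at carbon path, 30%, is larger than that at the transition state of the substituted carbon at oxygen path, 23%. Do the two forming bonds keep pace with each other? The synchronicity at the transition state of the substituted carbon at carbon path, 0.93, is larger than that at the transition state of the substituted carbon at oxygen path, 0.75.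

What about the products themselves? The reaction energy in electronic energy between the separate, relaxed molecules of the two sides at ωB97M-V/def2-TZVP//B3LYP-D3(BJ)/def2-SVP in the gas phase on the substituted carbon at oxygen path, -59.2 kcal/mol, is lower than that on the substituted carbon at carbon path, -47.7 kcal/mol.

A sceptic asks last whether the barriers depend on the method behind them. The barrier in electronic energy above the separated molecules at B3LYP-D3(BJ)/def2-SVP in the gas phase on the substituted carbon at oxygen path, 8.9 kcal/mol, is lower than that on the substituted carbon at carbon path, 13.1 kcal/mol.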